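`O=C(c1ccc(cc1)Br)c1[cH:1][c:8]([c:6]2n1ccc[cH:5]2)-[c:2]1[n:7]c(=O)[nH]c([n:4]1[CH3:3])=O`

The molecule consists of two aromatic ring systems joined by one single bond. The first is a six-membered ring holding three nitrogen atoms and two carbonyl groups, a triazine dione. The second is an indolizine, in which a five-membered ring and a six-membered ring are fused and share a nitrogen atom. The five-membered ring also bears a ketone carbonyl, and this leads to a benzene ring with bromine opposite its point of attachment. C2 belongs to the triazine dione, C8 belongs to the five-membered ring, and the bond C2-C8 joins them. The labelled drawing is `O=C(c1ccc(cc1)Br)c1[cH:1][c:8]([c:6]2n1ccc[cH:5]2)-[c:2]1[n:7]c(=O)[nH]c([n:4]1[CH3:3])=O`. The moving part is the bond C2-C8, with the triazine dione turning against the indolizine. The step is a turn about the bond that joins two aromatic rings, through the flat form. Around C2-C8, C6 belongs to a fused ring, C1 bears a hydrogen, N4 bears a methyl group and N7 is bare. In the flat form N4 lines up with C1, and N7 with C6. Both energies and geometries were produced by OrbMol v2, which is a neural network potential.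

The forecaster began with the two flanks of the moving ring, contrasting the methyl group on N4 with the bare N7. On the fixed side, the wide exterior angles of the five-membered ring seemed to splay H1 away, while H5 pointed more directly at the bond. The stated passage therefore looked like the favourable one, with the methyl group meeting the distant H1 and N7 sitting beside H5 in a weak attractive contact. The opposite alignment, with the methyl group against H5, seemed much costlier, and the forecaster assumed that the motion would avoid it. The methyl hydrogens pressing on H1 were taken to force a twist at the minimum, while electron donation from the rich indolizine into the poor triazine dione was thought to hold that twist below the near-perpendicular value of a methyl-flanked biaryl. Flattening was judged to pay for the methyl contact, eased by angle widening and partly repaid by better electronic overlap and the contact at N7. On that reckoning, the forecaster settled on a modest barrier.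

Barriers start from the starting minimum, as gas-phase electronic energy, unless noted. What does the passage cost? The calculation returns a 2.0 kcal/mol barrier in electronic energy. The path began from one starting conformer. For the barrier in electronic energy the forecast came to 4.5 kcal/mol, 2.5 kcal/mol too high. The thermal correction yields a barrier of 2.9 kcal/mol in free energy at 298 K, low modes after Grimme. The end lies at 0.5 kcal/mol in electronic energy against the start, which counts as level. The potential stands in for ωB97M-V/def2-TZVPD. In free energy at 298 K the end lies at 0.5 kcal/mol against the start.

How far does the ring turn? The twist about C2-C8 reads 1° at the top of the barrier, against about 30° in the starting form and about 30° in the final form. The guess of 45° for the twist at the start was about 15° too wide. The torsion N4-C2-C8-C6 is 179° at the top of the barrier. C2-C8 is 1.46 Å at all three points. The angle C2-C8-C6 reads 122° at the top of the barrier, against 124° in the starting form and 124° in the final form.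

Which atoms meet on the two edges? Where N4 passes C1, the nearest approach is H3···H1 at 2.08 Å. On the edge where N7 faces C6, the closest contact at the top of the barrier is N7···H5 at 2.23 Å. The passage with N4 facing C6 was not computed.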